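What sits at the reacting atoms? Two carbonyl carbons stand side by side in a five-membered ring, and the other two ring carbons form an alkene with a methyl group on one and a difluorophenyl group on the other: `C[C:7]1=[C:2](c2cc(F)cc(F)c2)[O:9][C:4](=[O:5])[C:8]1=[O:6]>>C[C:7]([C:2](c1cc(F)cc(F)c1)=[O:9])=[C:8]=[O:6].[C-:4]#[O+:5]`. The step drawn here, read from left to right, is a loss of carbon monoxide from a furan-2,3-dione to an alpha-oxoketene.

How are the labelled atoms joined in the reactant? C4 carries O5 as its carbonyl oxygen and is bonded to the ring oxygen O9 and to C8. C8 carries O6 and is bonded to C7. C7 bears the methyl group and has a double bond to C2. C2 bears the aryl ring, with fluorines at both meta positions, and is bonded to O9.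

Which bonds break? Two do, O9-C4 and C4-C8, and both are bonds of C4. C4 and O5 leave as carbon monoxide, drawn with a triple bond, the formal minus charge on C4 and the formal plus charge on O5.

What do the remaining atoms become? O9-C2 rises to a double bond. C7-C2 drops to a single bond. C8-C7 rises to a double bond. In the open-chain product, C8 stands between C7 and O6 with a double bond to each, and C2 is a ketone carbon between C7 and the aryl ring.

Barriers are heights above the reactant at its lowest located minimum; a solvent model enters by single points alone, on the geometries optimised in the gas phase; barriers are told in electronic energy, at B3LYP-D3(BJ)/def2-SVP. For this step the calculation gives a barrier of 35.1 kcal/mol in the gas phase and of 38.0 kcal/mol in a conductor-like polarizable continuum model of acetonitrile; that makes a shift of +2.9 kcal/mol. Taking the 368 counted steps of the class together, a median shift of +3.1 kcal/mol is found, and a span of +1.8 kcal/mol to +3.7 kcal/mol for eight of ten; this step, itself counted, lies within that span. Should a further step of the class come up, to get the barrier in the conductor-like model of acetonitrile, add 3.1 kcal/mol to the one in the gas phase, the margin being 1.3 kcal/mol (so far does the span reach from its median); no error of a continuum model is in that margin, only the spread of the shift. On the present step 35.1 kcal/mol plus 3.1 kcal/mol comes out at 38.2 kcal/mol; in the conductor-like model of acetonitrile the calculation finds 38.0 kcal/mol, and that leaves 0.2 kcal/mol, inside the margin; the barrier in the gas phase, left as it is, lies 2.9 kcal/mol from the value computed in the conductor-like model of acetonitrile.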